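On seeing the two structures, the forecaster thought of a cycloaddition in which the diazo group would add across the triple bond through a single transition state. The drawn structures set the frame for that thought. In `CC[C:9](C)=[N+:3]=[N-:4]` the carbon C9 carries an ethyl and a methyl group and is joined to N3, which in turn is joined to the terminal N4. In `FC(F)(F)[C:8]#[CH:2]` the carbon C8 carries the trifluoromethyl group, and C2 carries the hydrogen. The product `CC[C@@:9]1(C)[N:3]=[N:4][CH:2]=[C:8]1C(F)(F)F` contains a ring of five atoms in which C9 has four carbon or nitrogen neighbours. Two new bonds are needed for that ring: C9-C8 forms and N4-C2 forms. For the naming used below, partner A is `CC[C:9](C)=[N+:3]=[N-:4]`, which bears N3, N4 and C9, and partner B is `[CH:2]#[C:8]C(F)(F)F`, which bears C2 and C8.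

The forecaster reasoned that the two alkyl groups on C9 would raise the filled orbital of the diazo compound. It reasoned further that the trifluoromethyl group would lower the empty orbital of the alkyne, so that the barrier should be smaller than for an unsubstituted pair. Against this, the forecaster argued that the substituents around C9 and C8 would hamper the approach of these two atoms. The carbon end was thought to be pushed on electronically and kept back by its substituents, so that the two forming bonds should end at alike and long separations. Of the two, C9-C8 was expected to be the slightly shorter contact. The forecaster judged the ring closure to be strongly exothermic, since two sigma bonds would be won at the price of one pi bond of the alkyne and of weakened bonding within the diazo unit. From that release of energy the forecaster inferred that the saddle point should lie early on the path.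

The geometry of the saddle point comes before any energy. There the reacting atoms C9, N3, N4, C2 and C8 form a ring of five atoms. The optimised structure has C9-C8 at 2.36 Å at the transition state, and the forecast of 2.35 Å for C9-C8 came out 0.01 Å too short, which counts as a hit. At the other end of the diazo unit the calculation finds N4-C2 at 2.29 Å. The forecast of 2.40 Å for N4-C2 came out 0.11 Å too long, which counts as a hit. The guess that C9-C8 would be the slightly shorter contact did not hold, however, for N4-C2 is the shorter of the two. For scale, the closed ring shows C9-C8 at 1.51 Å at the product end of the path and N4-C2 at 1.43 Å.

Lengths alone leave open how much bonding has been built up, and here a convention is needed: by bond order is meant the Wiberg bond order in the IAO basis, by charge the IAO charge, at B3LYP-D3(BJ)/def2-SVP. On that scale the saddle point has a bond order of 0.25 for C9-C8 at the transition state and a bond order of 0.26 for N4-C2. The bonds already present in the two molecules can be followed in the same way, with a bond order of 1.31 for C9-N3, a bond order of 2.29 for N3-N4 and a bond order of 2.56 for C8-C2. Expressed as a share of the whole change, the two forming bonds have made 23% of their change in bond order on average. As to the position of the saddle point on the path, the blind forecast that the transition state would be early holds: the saddle point is early. Electron density has also moved between the molecules, for partner A has given up 0.19 e of charge at the transition state and partner B has taken up 0.19 e of charge at the transition state.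

What remains is the energy. The convention is as follows: the level is ωB97M-V/def2-TZVP//B3LYP-D3(BJ)/def2-SVP in the gas phase and the energies are given in electronic energy, unless something else is named; a barrier is counted from the separated molecules. The ring closure comes with a reaction energy of -66.4 kcal/mol in electronic energy between the separate, relaxed molecules of the two sides at ωB97M-V/def2-TZVP//B3LYP-D3(BJ)/def2-SVP in the gas phase. A decomposition of the climb is available at the level of the geometry, where the 12.3 kcal/mol of electronic energy to distort partner A, the 10.6 kcal/mol of electronic energy to distort partner B and the electronic interaction energy of -20.7 kcal/mol between them add up to the barrier of 2.2 kcal/mol in electronic energy above the separated molecules at B3LYP-D3(BJ)/def2-SVP in the gas phase. With the energies refined on that same geometry, the calculation yields a 6.3 kcal/mol barrier in electronic energy above the separated molecules at ωB97M-V/def2-TZVP//B3LYP-D3(BJ)/def2-SVP in the gas phase. For this quantity, the blind forecast of 13.0 kcal/mol for the barrier in electronic energy above the separated molecules at ωB97M-V/def2-TZVP//B3LYP-D3(BJ)/def2-SVP in the gas phase came out 6.7 kcal/mol too high.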